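`C[C:1](=O)[O:9]/[CH:5]=[CH:8]\[CH:3]=[N:7]\c1ccccc1>>C[C:1](=O)[N:7](c1ccccc1)/[CH:3]=[CH:8]\[CH:5]=[O:9]`

`Cc1ccc(/[N:7]=[CH:3]/[CH:8]=[CH:5]\[O:9][C:1](C)=O)cc1>>Cc1ccc([N:7]([C:1](C)=O)/[CH:3]=[CH:8]\[CH:5]=[O:9])cc1`

The pair shown is made of two reactions of a single class: each time, from left to right as drawn, a 1,5-shift of an acyl group from oxygen to nitrogen.

Both members are built on the same chain, O9, C5, C8, C3 and N7, with an acetyl group whose carbonyl carbon is C1 and a benzene ring on N7. On the left-hand side of each reaction the acetyl group is bonded through C1 to O9: the molecule is an enol ester at one end of the chain and an imine at the other, with the ring on the imine nitrogen. On the right-hand side the acetyl group is bonded through C1 to N7: that end of the chain is an amide nitrogen carrying the ring, and the other end is an aldehyde, with O9 as its carbonyl oxygen. The right-hand side has the new bond N7-C1, and O9-C1 is gone. Along the chain, the drawn bonds differ as well. C3-C8 rises to a double bond. C5-O9 rises to a double bond. N7-C3 drops to a single bond. C8-C5 drops to a single bond. The two members differ in one group on the benzene ring, at the ring carbon opposite the one bonded to N7: that position holds hydrogen in the hydrogen member and a methyl group in the methyl member. On both sides of each reaction this group stands further off, on neither an atom whose bonds change nor a neighbour of one, with the ring between it and N7.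

Both reaction energies are defined alike: the difference between the reactant and the product, each at its lowest located minimum, with the left-hand side subtracted; two reaction energies within 1.0 kcal/mol of each other are too close to call; otherwise the more negative one is named as the lower; structures are not part of the comparison: reactants and products are those of B3LYP-D3(BJ)/def2-SVP, and so are the harmonic frequencies; what is compared throughout is the reaction energy at B3LYP-D3(BJ)/def2-SVP in the gas phase; each free energy is that of ideal gases at 1 atm and 298.15 K. Taken in electronic energy, the reaction energy is -2.5 kcal/mol in the hydrogen member's case and -6.3 kcal/mol in the methyl member's; the methyl member's reaction energy is the lower of the two, by 3.8 kcal/mol. In free energy the hydrogen member shows a reaction energy of -1.9 kcal/mol, the methyl member one of -5.0 kcal/mol; the methyl member's reaction energy is the lower of the two, by 3.1 kcal/mol. On paper, the methyl member's reaction forwards and the hydrogen member's backwards add up to an exchange, whose energy is the methyl member's reaction energy less the hydrogen member's. The shifts from electronic energy to free energy are +0.6 kcal/mol (the hydrogen member) and +1.3 kcal/mol (the methyl member); the difference between the two changes by 0.7 kcal/mol, from -3.8 kcal/mol to -3.1 kcal/mol. In this class, where 169 pairs of 148 reactions are counted, this change of the kind of energy shifts a reaction energy by 1.5 kcal/mol and the difference within a pair by 0.6 kcal/mol, median sizes; in eight pairs out of ten the difference changes by at most 1.1 kcal/mol; a lower member is named in electronic energy in 108 pairs; in free energy that member stays lower in 98, gives way in none, and the call is too close in 10; this pair is one of the pairs counted for the class. On a further pair from this class, estimate the difference in free energy by the one in electronic energy; eight times out of ten the two lie within 1.1 kcal/mol; the ranking is kept in 98 of 108 ranked pairs; one reaction energy alone shifts by 1.5 kcal/mol in the median, at least double the 0.6 kcal/mol of a difference; whether the harmonic treatment is right in itself, these counts do not say. For this pair the rule is off by 0.7 kcal/mol, a miss within the 1.1 kcal/mol that covers eight pairs in ten; and the methyl member keeps the lower reaction energy from electronic energy to free energy.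

How often such an estimate holds was counted on some computed cases of the class; for further cases it may hold less often.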